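`[N-:4]=[N+:3]=[O:7].COC(OC)[CH:9]=[CH2:8]`

The bonds to make are O7-C8 and N4-C9, in this step on the board: `[N-:4]=[N+:3]=[O:7].COC(OC)[CH:9]=[CH2:8]>>COC(OC)[C@@H:9]1[N:4]=[N:3][O:7][CH2:8]1`. Nothing in the drawing breaks outright. O7-N3 drops to a single bond, and C8-C9 drops to a single bond. C8 is the methylene end of the alkene, and C9 carries the carbon with the two methoxy groups. O7 and N4 are the two ends of the three-atom unit, with N3 in the centre. Let us walk round the product with a finger: O7, C8, C9, N4, N3 and back to O7, a ring of five atoms.

The step drawn here, read from left to right, is a 1,3-dipolar cycloaddition of nitrous oxide to an alkene.

The saddle point and the minima on both sides are optimised at B3LYP-D3(BJ)/def2-SVP, and every other level on our list is a single point on those structures. That leaves two questions on the board. How high is the barrier at the geometry's own level? And what does each of the other levels give for this same saddle point?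

The setting, unless another is named: electronic energy, B3LYP-D3(BJ)/def2-SVP, the gas phase, with a barrier measured from the separated molecules. Our starting number, from the calculation, is a barrier of 22.4 kcal/mol at B3LYP-D3(BJ)/def2-SVP in the gas phase, in electronic energy, above the separated molecules.

Now the single points, taken in turn by their names. The list opens with a barrier of 25.0 kcal/mol at B3LYP/6-31G(d)//B3LYP-D3(BJ)/def2-SVP in the gas phase, in electronic energy, above the separated molecules. Next on the board comes a change of functional, on the same basis set. This saddle point then carries a barrier of 24.8 kcal/mol at M06-2X/6-31G(d)//B3LYP-D3(BJ)/def2-SVP in the gas phase, in electronic energy, above the separated molecules. We keep that functional and change the basis set. Here we find a barrier of 26.9 kcal/mol at M06-2X/6-311+G(d,p)//B3LYP-D3(BJ)/def2-SVP in the gas phase, in electronic energy, above the separated molecules. One name remains, and it shares its basis set with the geometry's own level. For that name we write down a barrier of 22.7 kcal/mol at PBE0-D3(BJ)/def2-SVP//B3LYP-D3(BJ)/def2-SVP in the gas phase, in electronic energy, above the separated molecules.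

The product side comes in now. How far apart do the two ends of the path stand at each level? We begin again with the geometry's own level, which gives a -9.4 kcal/mol reaction energy at B3LYP-D3(BJ)/def2-SVP in the gas phase, in electronic energy, between the separate, relaxed molecules of the two sides. The opening single point yields a -9.7 kcal/mol reaction energy at B3LYP/6-31G(d)//B3LYP-D3(BJ)/def2-SVP in the gas phase, in electronic energy, between the separate, relaxed molecules of the two sides. Then comes a -18.8 kcal/mol reaction energy at M06-2X/6-31G(d)//B3LYP-D3(BJ)/def2-SVP in the gas phase, in electronic energy, between the separate, relaxed molecules of the two sides. After that we have a -14.3 kcal/mol reaction energy at M06-2X/6-311+G(d,p)//B3LYP-D3(BJ)/def2-SVP in the gas phase, in electronic energy, between the separate, relaxed molecules of the two sides. The list closes with a -14.5 kcal/mol reaction energy at PBE0-D3(BJ)/def2-SVP//B3LYP-D3(BJ)/def2-SVP in the gas phase, in electronic energy, between the separate, relaxed molecules of the two sides.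

Back to the saddle point, and to each single point set beside the geometry's own level, in the same order of names. How large is each gap, and in which direction? With B3LYP-D3(BJ)/def2-SVP as the reference, B3LYP/6-31G(d)//B3LYP-D3(BJ)/def2-SVP gives a barrier, counted from the separated molecules, that is 2.6 kcal/mol higher, in electronic energy in the gas phase. On the next line of the board, with B3LYP-D3(BJ)/def2-SVP as the reference, M06-2X/6-31G(d)//B3LYP-D3(BJ)/def2-SVP gives a barrier, counted from the separated molecules, that is 2.4 kcal/mol higher, in electronic energy in the gas phase. The line below it reads differently, as with B3LYP-D3(BJ)/def2-SVP as the reference, M06-2X/6-311+G(d,p)//B3LYP-D3(BJ)/def2-SVP gives a barrier, counted from the separated molecules, that is 4.5 kcal/mol higher, in electronic energy in the gas phase. On the closing line, with B3LYP-D3(BJ)/def2-SVP as the reference, PBE0-D3(BJ)/def2-SVP//B3LYP-D3(BJ)/def2-SVP moves the barrier, counted from the separated molecules, by no more than 0.3 kcal/mol, in electronic energy in the gas phase: the two values count as about the same.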